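Take the step as drawn: `COC(=O)[C:8]#[N+:7][O-:2].c1coc([C:9]#[N:3])n1>>COC(=O)[c:8]1[n:7][o:2][c:9](-c2ncco2)[n:3]1`. On the left, C8 carries the ester group and is joined to N7, which bears a formal plus charge; O2 sits on N7 with a formal minus charge. The cyano group of the second molecule stands on a five-membered ring, on the carbon between the ring oxygen and the ring nitrogen. Its carbon is C9 and its nitrogen is N3.

Which bonds must change? C8-N3 forms and O2-C9 forms, so two new bonds link the partners. The atoms C8, N7, O2, C9 and N3 close a ring of five atoms. In the product the ester group still sits on C8, and the other ring sits on C9.

The step drawn here, read from left to right, is a 1,3-dipolar cycloaddition of a nitrile oxide to a cyano group.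

You want to know how high the barrier of this step is. But which number do you quote? From what zero do you count it, and with which level of theory? What happens to it in a solvent?

You need a convention: unless something else is named, barriers are counted from the separated molecules and given in electronic energy, in the gas phase, at ωB97M-V/def2-TZVP//B3LYP-D3(BJ)/def2-SVP. For this saddle point the calculation finds a barrier of 14.7 kcal/mol in electronic energy above the separated molecules at ωB97M-V/def2-TZVP//B3LYP-D3(BJ)/def2-SVP in the gas phase.

Is that the number to quote? Ask where the count starts. Ahead of the saddle point the two partners form a complex, and that minimum is a starting point of its own. Start there and the same saddle point carries a barrier of 20.7 kcal/mol in electronic energy above the complex of the two partners at ωB97M-V/def2-TZVP//B3LYP-D3(BJ)/def2-SVP in the gas phase.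

How far apart do the two zeros lie at the level of the geometry? Counted from the complex of the two partners the barrier in electronic energy at B3LYP-D3(BJ)/def2-SVP in the gas phase is 8.0 kcal/mol higher than counted from the separated molecules. The depth of the complex is no sharp number here: in a double-zeta basis close partners borrow each other's basis functions, and that lowers both the complex and the transition state by a few kcal/mol against the separated molecules.

Now hold the structures fixed and change only the method. What does each level give? Level after level on the same structures (the saddle point and the minima on both sides, from B3LYP-D3(BJ)/def2-SVP), the barrier in electronic energy above the separated molecules in the gas phase reads 11.0 kcal/mol at B3LYP-D3(BJ)/def2-SVP, 14.4 kcal/mol at M06-2X/6-31G(d), 16.0 kcal/mol at ωB97X-D/6-311+G(d,p), 17.3 kcal/mol at ωB97X-D/def2-TZVP and 14.7 kcal/mol at ωB97M-V/def2-TZVP. You can also read each level as a shift. Take this one: set against B3LYP-D3(BJ)/def2-SVP, M06-2X/6-31G(d)//B3LYP-D3(BJ)/def2-SVP raises the barrier, counted from the separated molecules, by 3.4 kcal/mol; both barriers are in electronic energy in the gas phase. Next, set against B3LYP-D3(BJ)/def2-SVP, ωB97X-D/6-311+G(d,p)//B3LYP-D3(BJ)/def2-SVP raises the barrier, counted from the separated molecules, by 5.0 kcal/mol; both barriers are in electronic energy in the gas phase. Then, set against B3LYP-D3(BJ)/def2-SVP, ωB97X-D/def2-TZVP//B3LYP-D3(BJ)/def2-SVP raises the barrier, counted from the separated molecules, by 6.3 kcal/mol; both barriers are in electronic energy in the gas phase.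

Last comes the solvent: going from the gas phase to a conductor-like polarizable continuum model of acetonitrile at B3LYP-D3(BJ)/def2-SVP, in electronic energy, raises the barrier, counted from the separated molecules, by 2.0 kcal/mol, and going from the gas phase to the SMD (solvation model based on density) continuum model of acetonitrile at B3LYP-D3(BJ)/def2-SVP, in electronic energy, raises the barrier, counted from the separated molecules, by 1.5 kcal/mol. Then a different solvent: going from the gas phase to the SMD (solvation model based on density) continuum model of toluene at B3LYP-D3(BJ)/def2-SVP, in electronic energy, moves the barrier, counted from the separated molecules, by 1.0 kcal/mol: the two values count as about the same.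

Where does the step lead? The step shows a -46.4 kcal/mol reaction energy in electronic energy between the minima at the two ends of the path at B3LYP-D3(BJ)/def2-SVP in the gas phase. It also shows a -54.0 kcal/mol reaction energy in electronic energy between the minima at the two ends of the path at ωB97M-V/def2-TZVP//B3LYP-D3(BJ)/def2-SVP in the gas phase.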